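`N#C[C:3]#[N+:8][O-:1].C[C:5](C)=[N:9]C(F)(F)F`

Both reactions start from the same molecule, `N#C[C:3]#[N+:8][O-:1]`, in which C3 carries the cyano group and is linked through N8 to O1. Both also use a partner whose C5 carries two methyl groups and is double-bonded to N9. In each case C3-N9 and O1-C5 form in the same step, N9-C5 drops to a single bond, C3-N8 drops to a double bond, and a ring of five atoms closes. For the trifluoromethyl member the reaction as drawn is `N#C[C:3]#[N+:8][O-:1].C[C:5](C)=[N:9]C(F)(F)F>>C[C:5]1(C)[O:1][N:8]=[C:3](C#N)[N:9]1C(F)(F)F`. The cyclopropyl member brings `C[C:5](C)=[N:9]C1CC1` in place of `C[C:5](C)=[N:9]C(F)(F)F`, and nothing else differs. The group that varies stands directly on N9, an atom that gains a bond.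

Several questions are open. How high is the barrier with each group? Does the new bond at N9 reach the same point at the transition state in both members? What happens at O1-C5, the new bond on the neighbouring carbon? How evenly do the two new bonds change, and where does each reaction end?

For the energies, unless something else is named, barriers are counted from the separated molecules and given in electronic energy, in the gas phase, at ωB97M-V/def2-TZVP//B3LYP-D3(BJ)/def2-SVP. In the calculation, going from the cyclopropyl member to the trifluoromethyl member raises the barrier in electronic energy above the separated molecules at ωB97M-V/def2-TZVP//B3LYP-D3(BJ)/def2-SVP in the gas phase by 4.8 kcal/mol, from 7.6 kcal/mol to 12.4 kcal/mol.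

The transition states come next. For what follows, by bond order is meant the Wiberg bond order in the IAO basis, at B3LYP-D3(BJ)/def2-SVP. As to their position on the path, the transition state is early in both members. The varied group stands on N9. The bond to ask about next is C3-N9. At this new bond, the share of its change in bond order that C3-N9 has made at the transition state of the cyclopropyl member, 29%, and that at the transition state of the trifluoromethyl member, 32%, are about the same. The second new bond is O1-C5, on the carbon next to N9. Here the share of its change in bond order that O1-C5 has made at the transition state of the cyclopropyl member, 8%, is smaller than that at the transition state of the trifluoromethyl member, 18%. Inside the cyclopropyl member, the two bonds can be set against each other: C3-N9 is further along than O1-C5 at the transition state of the cyclopropyl member. The pair of bonds can also be read through one figure: the mean share of their change in bond order that the two forming bonds have made at the transition state of the trifluoromethyl member, 25%, is larger than that at the transition state of the cyclopropyl member, 19%. How evenly do the two bonds change in each member? Here the synchronicity at the transition state of the cyclopropyl member, 0.42, is smaller than that at the transition state of the trifluoromethyl member, 0.72.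

Past the transition state each path leads to its ring product, `CC1(C)ON=C(C#N)N1C(F)(F)F` for the trifluoromethyl member and `CC1(C)ON=C(C#N)N1C1CC1` for the cyclopropyl member. Between the two ends of the step, the reaction energy in electronic energy between the separate, relaxed molecules of the two sides at ωB97M-V/def2-TZVP//B3LYP-D3(BJ)/def2-SVP in the gas phase for the cyclopropyl member, -49.6 kcal/mol, is lower than that for the trifluoromethyl member, -42.0 kcal/mol. A second pair of barriers stands beside the first: the barrier in electronic energy above the separated molecules at B3LYP-D3(BJ)/def2-SVP in the gas phase for the trifluoromethyl member, 9.1 kcal/mol, is higher than that for the cyclopropyl member, 5.1 kcal/mol.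

Does the barrier go along with the share of its change that O1-C5 has made at the transition state?

In this pair the lower barrier in electronic energy above the separated molecules at ωB97M-V/def2-TZVP//B3LYP-D3(BJ)/def2-SVP in the gas phase goes with the smaller share of its change in bond order that O1-C5 has made at the transition state.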